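Read off the drawing, the reaction of the chloro member is `Clc1ccc2[c:2]([C:3](=[O:4])[O-:7])[n:5][o:9][c:8]2c1>>[O:4]=[C:3]=[O:7].Clc1ccc([C:2]#[N:5])[c:8]([O-:9])c1`. The carboxylate carbon C3, with O4 and O7, sits on C2. C2 is bonded to N5, N5 to O9, and O9 to C8, and C8 belongs to the benzo ring. As drawn, C3-C2 breaks and N5-O9 breaks. C3 leaves with O4 and O7 as carbon dioxide, and C2 and N5 end as the cyano group of `[N:5]#[C:2]c1ccc(Cl)c[c:8]1[O-:9]`, where O9 stands on C8 as the anion.

The one change lies on the benzo ring. The second member, `CC(C)(C)c1ccc2[c:2]([C:3](=[O:4])[O-:7])[n:5][o:9][c:8]2c1`, has a tert-butyl group where `[O:4]=[C:3]([O-:7])[c:2]1[n:5][o:9][c:8]2cc(Cl)ccc12` has a chloro group. The group stands meta to C8 and para to the ring carbon that carries C2. Its own ring carbon changes no bond and stands next to no reacting atom.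

From these structures the forecaster reasoned that negative charge would shift from the carboxylate oxygens through C2 and N5 onto O9. The forecaster expected the chloro group to withdraw electron density by induction and to stabilise the charge arriving on O9. It expected the tert-butyl group to release electron density weakly and to destabilise that charge slightly. The forecaster reasoned that a group this remote from both breaking bonds would act mainly by induction, and it inferred the size of the gap between the two barriers from that. The forecaster concluded that the chloro member would have the lower barrier.

What follows is electronic energy at ωB97M-V/def2-TZVP on geometries from B3LYP-D3(BJ)/ma-def2-SVP (with p functions on hydrogen) in a conductor-like polarizable continuum model of acetonitrile wherever nothing else is named, with each barrier counted from the minimum at the reactant end of the path; the geometries were optimised in that medium too. The blind forecast that the chloro member would have the lower barrier holds: the barrier in electronic energy above the minimum at the reactant end of the path at ωB97M-V/def2-TZVP//B3LYP-D3(BJ)/ma-def2-SVP (with p functions on hydrogen) in a conductor-like polarizable continuum model of acetonitrile for the tert-butyl member, 28.9 kcal/mol, is higher than that for the chloro member, 27.1 kcal/mol. Across the pair, the barrier in electronic energy above the minimum at the reactant end of the path at ωB97M-V/def2-TZVP//B3LYP-D3(BJ)/ma-def2-SVP (with p functions on hydrogen) in a conductor-like polarizable continuum model of acetonitrile of the chloro member lies 1.8 kcal/mol below that of the tert-butyl member. The blind forecast of 1.5 kcal/mol for the gap by which the chloro member would lie below the other, both barriers taken in electronic energy above the minimum at the reactant end of the path at ωB97M-V/def2-TZVP//B3LYP-D3(BJ)/ma-def2-SVP (with p functions on hydrogen) in a conductor-like polarizable continuum model of acetonitrile, came out 0.3 kcal/mol too small, which counts as a hit.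

The saddle points themselves come next. Charges are IAO charges and bond orders are Wiberg bond orders in the IAO basis, at B3LYP-D3(BJ)/ma-def2-SVP (with p functions on hydrogen). The substituent stands meta to C8, and O9 is bonded to C8. The bond to ask about now is N5-O9. N5-O9 at the transition state of the chloro member, 2.10 Å, is shorter than that bond at the transition state of the tert-butyl member, 2.14 Å. The other breaking bond is C3-C2. The two members are about the same in the C3-C2 distance, the charge on C3, the charge on C2 and the charge on N5, all at the transition state. The optimised structures have C3-C2 at 1.80 Å and N5-O9 at 2.10 Å at the transition state of the chloro member, beside C3-C2 at 1.80 Å and N5-O9 at 2.14 Å at the transition state of the tert-butyl member.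

Within each member the two breaking bonds can be set against each other. At the transition state of the chloro member, C3-C2 is less advanced than N5-O9. At the transition state of the tert-butyl member, C3-C2 is less advanced than N5-O9. At O9, the atom that ends as the anion, the charge on O9 at the transition state of the tert-butyl member, -0.53 e, is more negative than that at the transition state of the chloro member, -0.50 e. As for the place of the saddle point along the path, the transition state is central in both members.

Where the step ends is the remaining question. The reaction energy in electronic energy between the minima at the two ends of the path at ωB97M-V/def2-TZVP//B3LYP-D3(BJ)/ma-def2-SVP (with p functions on hydrogen) in a conductor-like polarizable continuum model of acetonitrile for the tert-butyl member, -23.8 kcal/mol, is higher than that for the chloro member, -27.8 kcal/mol.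

Last come the barriers from the method that supplied the geometries. The calculation has a 19.4 kcal/mol barrier in electronic energy above the minimum at the reactant end of the path at B3LYP-D3(BJ)/ma-def2-SVP (with p functions on hydrogen) in a conductor-like polarizable continuum model of acetonitrile for the chloro member. Beside it stands a 21.3 kcal/mol barrier in electronic energy above the minimum at the reactant end of the path at B3LYP-D3(BJ)/ma-def2-SVP (with p functions on hydrogen) in a conductor-like polarizable continuum model of acetonitrile for the tert-butyl member.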